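Faced with `C[C:4]1=[C:6](Br)[C@@H:5]2[C:10](=O)[O:1][C@H:3]1[C:7](C(F)(F)F)=[CH:8]2>>O=[C:10]=[O:1].C[c:4]1[cH:3][c:7](C(F)(F)F)[cH:8][cH:5][c:6]1Br`, a forecaster would fix on the bridge that has to leave as carbon dioxide. The step drawn here, read from left to right, is a retro-Diels-Alder loss of carbon dioxide from the bicyclic adduct of a 2-pyrone and an alkyne.

The reactant `C[C:4]1=[C:6](Br)[C@H:5]2[CH:8]=[C:7](C(F)(F)F)[C@@H:3]1[O:1][C:10]2=O` is a six-membered carbocycle made of C3, C4, C6, C5, C8 and C7, spanned by a lactone bridge. The two bridgehead carbons are C3 and C5, and each bears one hydrogen. C3 carries O1, C5 carries the carbonyl carbon C10, and C10 and O1 are joined to each other. C6 stands next to C5 and C4 next to C3, so the double bond C6-C4 links the bridgeheads on one side. On the other side C8 stands next to C5 and C7 next to C3, so the double bond C8-C7 links them there. C4 bears the methyl group, C6 the bromine, C7 the trifluoromethyl group and C8 a hydrogen. Counting through the bridge, C5, C10, O1, C3, C4 and C6 make a second six-membered ring, and C5, C10, O1, C3, C7 and C8 a third. Two bonds break, C5-C10 and C3-O1. Once they are gone, C10 and O1 leave as `O=[C:10]=[O:1]`, in which O1-C10 rises to a double bond. The carbocycle remains as the benzene ring of `C[c:4]1[cH:3][c:7](C(F)(F)F)[cH:8][cH:5][c:6]1Br`, with the methyl group, the bromine and the trifluoromethyl group on the same carbons. In that ring C5-C8, C5-C6, C7-C3 and C3-C4 gain double-bond character.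

The forecaster reasoned that the new benzene ring and the stable, linear carbon dioxide would give the step a strong pull. It expected that pull to keep the barrier down. The forecaster thought the carbon-oxygen single bond C3-O1 would be weaker than the carbon-carbon bond C5-C10. It expected the trifluoromethyl group on C7 to favour the elongation of C3-O1 slightly. Both bonds should stretch at the transition state, C3-O1 further than C5-C10. The forecaster concluded that a transition state with such stretching and a partly formed benzene ring would look central, neither clearly like the reactant nor clearly like the product.

The energies come next, and the level is ωB97M-V/def2-TZVP//B3LYP-D3(BJ)/def2-SVP in the gas phase and the energies are given in electronic energy, unless something else is named; a barrier is counted from the minimum at the reactant end of the path. The whole step comes with a reaction energy of -46.7 kcal/mol in electronic energy between the minima at the two ends of the path at ωB97M-V/def2-TZVP//B3LYP-D3(BJ)/def2-SVP in the gas phase. The climb out of the reactant comes to a 21.2 kcal/mol barrier in electronic energy above the minimum at the reactant end of the path at ωB97M-V/def2-TZVP//B3LYP-D3(BJ)/def2-SVP in the gas phase. The blind forecast of 30.0 kcal/mol for the barrier in electronic energy above the minimum at the reactant end of the path at ωB97M-V/def2-TZVP//B3LYP-D3(BJ)/def2-SVP in the gas phase came out 8.8 kcal/mol too high.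

The next question is the geometry of the two breaking bonds, taken one at a time. The carbon-carbon bond of the bridge starts from a C5-C10 distance of 1.55 Å at the reactant end of the path and stands at a C5-C10 distance of 1.77 Å at the transition state. The forecast of 2.15 Å for C5-C10 came out 0.38 Å too long. The carbon-oxygen bond of the bridge starts from a C3-O1 distance of 1.46 Å at the reactant end of the path and stands at a C3-O1 distance of 1.92 Å at the transition state. The forecast of 2.25 Å for C3-O1 came out 0.33 Å too long.

The motion across the saddle point comes with a single imaginary frequency of 589i cm-1. In this motion, C5-C10 makes up 48% of the stretching of the two breaking bonds in the imaginary mode, and C3-O1 makes up 52% of the stretching of the two breaking bonds in the imaginary mode.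

The electronic side of the step needs one convention: by bond order is meant the Wiberg bond order in the IAO basis, by charge the IAO charge, at B3LYP-D3(BJ)/def2-SVP. Around the carbocycle, the transition state has a C5-C8 bond order of 1.11 at the transition state, a C5-C6 bond order of 1.09 and a C7-C3 bond order of 1.15. The same ring also has a C3-C4 bond order of 1.15. The two drawn double bonds of the ring show a C8-C7 bond order of 1.66 and a C6-C4 bond order of 1.62. Within the departing unit, the transition state has an O1-C10 bond order of 1.41. The two atoms of that unit carry charges as well. For O1 the path runs from a charge of -0.33 e on O1 at the reactant end of the path to a charge of -0.39 e on O1 at the transition state. For C10 it runs from a charge of 0.52 e on C10 at the reactant end of the path to a charge of 0.53 e on C10 at the transition state.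

How far have the two breaking bonds come? The transition state has a C5-C10 bond order of 0.63 and a C3-O1 bond order of 0.45. C5-C10 has covered 30% of the way to its product bond order, and C3-O1 has covered 50% of the way to its product bond order. On average the two breaking bonds stand at 40% of their change in bond order. At the transition state, C3-O1 is further along than C5-C10, and the calculation assigns a synchronicity of 0.75 at the transition state. The path runs in one stage. The blind forecast that the transition state would be central holds: this is a central transition state.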